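`CC(C)O[C:5]1=[CH:9][C:2](=[O:1])[C:7](=[O:3])[O:4]1>>CC(C)O[C:5]([CH:9]=[C:2]=[O:1])=[O:4].[C-:7]#[O+:3]`

`FC(F)[C:5]1=[CH:9][C:2](=[O:1])[C:7](=[O:3])[O:4]1>>FC(F)[C:5]([CH:9]=[C:2]=[O:1])=[O:4].[C-:7]#[O+:3]`

Read from left to right, both reactions drawn here are of one class: each is a loss of carbon monoxide from a furan-2,3-dione to an alpha-oxoketene.

One group separates the two structures: the isopropoxy member carries an isopropoxy group on C5, joined through its oxygen, and the difluoromethyl member carries a difluoromethyl group there, joined through its carbon. The rest of each reactant is the same five-membered ring, running O4, C5, C9, C2, C7 and closed by O4-C7. C5 and C9 share the ring's double bond, C9 carries a hydrogen, and C2 and C7 are adjacent carbonyl carbons, with O1 on C2 and O3 on C7. In both reactions two bonds break, O4-C7 and C7-C2, and no bond forms between atoms that were apart. The ring opens and C7 leaves with O3 attached. O4-C5 rises to a double bond, C9-C5 drops to a single bond, C2-C9 rises to a double bond, and C7-O3 becomes the triple bond of carbon monoxide. C5 is an end of neither broken bond; it is next to O4, an end of O4-C7, and two of its own ring bonds change order. The products are carbon monoxide and an open-chain ketene. C5 in that ketene is an ester carbonyl carbon for the isopropoxy member and a ketone carbonyl carbon for the difluoromethyl member.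

Gaps of 1.0 kcal/mol or less are left uncalled; either member's barrier starts from the reactant at its lowest located minimum; the kind of energy and the medium stay the same throughout: electronic energy, in the gas phase; one set of geometries, from B3LYP-D3(BJ)/def2-SVP, serves both levels.

The isopropoxy member's barrier stands at 18.4 kcal/mol and the difluoromethyl member's at 25.2 kcal/mol at M06-2X/def2-TZVP, a gap of 6.8 kcal/mol with the isopropoxy member as the lower.

At ωB97M-V/def2-TZVP one finds a barrier of 17.6 kcal/mol for the isopropoxy member and of 24.6 kcal/mol for the difluoromethyl member; the isopropoxy member's is the lower by 7.0 kcal/mol.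

Set against M06-2X/def2-TZVP, ωB97M-V/def2-TZVP moves the isopropoxy member's barrier by -0.8 kcal/mol and the difluoromethyl member's by -0.6 kcal/mol; taken as the difluoromethyl member's barrier less the isopropoxy member's, the gap is +6.8 kcal/mol at M06-2X/def2-TZVP and +7.0 kcal/mol at ωB97M-V/def2-TZVP, a move of 0.2 kcal/mol.

With 345 pairs of 238 reactions of this class counted, a gap moves by 0.2 kcal/mol in the median where a barrier moves by 1.2 kcal/mol (sizes alone), and by 0.6 kcal/mol or less in eight pairs of ten; among the 196 pairs with a called gap at M06-2X/def2-TZVP the order is the same at ωB97M-V/def2-TZVP for 186, the other way round for none and too close to call for 10; this pair is among those counted.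

Should a further pair of this class come up, take the gap at M06-2X/def2-TZVP as the estimate of the gap at ωB97M-V/def2-TZVP, usually to within 0.6 kcal/mol; against a gap's 0.2 kcal/mol, a barrier's own median move is 1.2 kcal/mol: twice as much or more; how true either level is lies outside these numbers.

For this pair the gap's move is 0.2 kcal/mol: within the 0.6 kcal/mol that covers eight cases of ten; the pair's order holds: the isopropoxy member has the lower barrier at M06-2X/def2-TZVP and at ωB97M-V/def2-TZVP.

How often such an estimate holds was counted on some computed cases of the class; for further cases it may hold less often.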